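Two bonds have to break in `Clc1cccc([C:7]2=[CH:2][C@@H:6]3O[C@H:9]2[CH:1]=[CH:5]3)c1>>Clc1cccc(-[c:7]2[cH:2][cH:6]o[cH:9]2)c1.[CH:5]#[CH:1]`: C6-C5 and C9-C1. No bond appears between atoms that were apart in the reactant, and every other change is a change of order at a bond already drawn.

Which bonds change their order? C6-C2 rises to a double bond. C7-C9 rises to a double bond as well. C2-C7 drops to a single bond, and C1-C5 rises to a triple bond.

What does the reactant look like as drawn? The bicycle `Clc1cccc([C:7]2=[CH:2][C@H:6]3[CH:5]=[CH:1][C@@H:9]2O3)c1` holds a six-membered carbon ring of C7, C2, C6, C5, C1 and C9, and one oxygen bridges the opposite atoms C6 and C9. Its two carbon-carbon double bonds are C2-C7 and C1-C5. C7 carries the chlorophenyl group, with the chlorine meta to the link, and each of the other five ring carbons carries one hydrogen.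

What leaves and what stays? Cutting C6-C5 and C9-C1 frees C1 and C5 as acetylene, `C#C`. The oxygen stays bonded to C6 and C9, and these two atoms, with C2 and C7, make up the five-membered ring of the furan `Clc1cccc(-[c:7]2[cH:2][cH:6]o[cH:9]2)c1`. The chlorophenyl group stays on C7, which stands next to C9 in that ring.

How high is the barrier to this step?

Energies are electronic, at B3LYP-D3(BJ)/def2-SVP; the barrier is counted from the minimum at the reactant end of the path; each number in a solvent rests on single points at the gas-phase geometries and is set against the gas phase; 0.5 kcal/mol or less counts as about the same. The reactant end of the path is the bicycle, with C6-C5 and C9-C1 still in place. The calculation finds for this step a barrier of 36.9 kcal/mol in the gas phase. The conductor-like model raises the barrier by 0.1 kcal/mol in acetonitrile and leaves it unchanged to the tenth of a kcal/mol in toluene: both count as about the same as in the gas phase. SMD raises the barrier by 1.2 kcal/mol in acetonitrile and raises it by 1.6 kcal/mol in toluene. For toluene SMD leaves the barrier 1.6 kcal/mol above the conductor-like model's, the larger of the two gaps between the models.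

Charges are IAO charges. The labelled atoms are the bridgehead carbons C6 and C9, the alkene carbons C2 and C7 on the aryl side, and the alkene carbons C1 and C5 that leave, and at them C6-C5 and C9-C1 break, C6-C2 and C7-C9 rise to double bonds, C2-C7 drops to a single bond and C1-C5 rises to a triple bond. At the transition state the labelled atoms bear 0.11 e more charge, signs aside, than at the reactant end of the path. In every 100 steps computed alike whose labelled atoms bear over 0.10 e more charge, signs aside, at the transition state, acetonitrile in the conductor-like model lowers the barrier in 62, raises it in 17 and leaves it about the same in 21: this step belongs to the 21 with about the same barrier; in SMD acetonitrile raises this step's barrier.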